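In `[N-:6]=[N+:7]=[O:2].COC(=O)[C:5](CO)=[CH2:4]>>COC(=O)[C@@:5]1(CO)[O:2][N:7]=[N:6][CH2:4]1`, O2-C5 and N6-C4 have to be made, but what has to be broken, and what does each molecule look like on the two sides?

The step drawn here, read from left to right, is a 1,3-dipolar cycloaddition of nitrous oxide to an alkene.

You have read the two new bonds correctly: O2-C5 joins the oxygen of nitrous oxide to the inner alkene carbon C5, and N6-C4 joins the terminal nitrogen to the methylene end C4. No atom has to leave its partner. Instead, two drawn double bonds each give up one bond: O2-N7 drops to a single bond, and C5-C4 drops to a single bond. On the left, nitrous oxide is a chain of three atoms, N6, N7 and O2, drawn with a formal negative charge on N6 and a formal positive charge on N7. The other molecule is an alkene: C4 carries two hydrogens, and C5 carries a methyl ester group and a hydroxymethyl group. On the right stands one molecule with no formal charges. Its five-membered ring runs O2, N7, N6, C4, C5 and back to O2, with a double bond drawn between N7 and N6. C4 is now a ring methylene bonded to N6 and C5. C5 bears four different groups, namely O2, C4, the ester carbon and the hydroxymethyl carbon, and is drawn as a stereocentre with one defined configuration.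

The two levels differ in how the energy is computed, not in the structures: the geometries are those of B3LYP-D3(BJ)/def2-SVP; all energies are electronic energies in the gas phase; by reaction energy is meant the difference between the separate, relaxed molecules of the two sides. This step's reaction energy reads -7.2 kcal/mol at B3LYP-D3(BJ)/def2-SVP and -11.6 kcal/mol at ωB97M-V/def2-TZVP; the shift is -4.4 kcal/mol. Within the class, over 152 counted steps, shifts run from -6.2 kcal/mol to -3.9 kcal/mol in eight cases of ten, with a median of -5.0 kcal/mol; this step is among those counted and lies inside that span. Given a further step of the class, take 5.0 kcal/mol off its reaction energy at B3LYP-D3(BJ)/def2-SVP to estimate the one at ωB97M-V/def2-TZVP, with a margin of 1.2 kcal/mol (how far that span reaches from its median); the margin is on the shift between the two levels alone, not on how accurate either level is. Worked on this step, -7.2 kcal/mol less 5.0 kcal/mol makes -12.2 kcal/mol; at ωB97M-V/def2-TZVP the calculation gives -11.6 kcal/mol; the difference, 0.6 kcal/mol, is inside the margin.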